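How high is the barrier when the substrate meets the acrylonitrile? Take the drawn reaction in front of you: `N(Cc1ccc(OC)cc1)C([C@H]1[CH:1][C@H]2O[C@@H]1CC2)=O.C(#N)[CH:3]=[CH2:4]>>[CH2:4]([CH:3]C#N)[C@@H:1]1[C@@H]([C@@H]2O[C@H]1CC2)C(NCc1ccc(OC)cc1)=O`

As drawn, the step is an attack of a carbon radical on an alkene bearing an acceptor group.

Read the left side first. What is C1? It is a ring carbon of the substrate, with one hydrogen and an unpaired electron. One of its ring neighbours carries the amide group, whose nitrogen bears a methoxybenzyl group, and the other is bonded to the bridging oxygen. Now look at the acrylonitrile. What sits on its double bond? C4 is the methylene end, and C3 carries the cyano group.

Which bonds change? Compare the two sides and you see that C1-C4 forms and C4-C3 becomes a single bond. In the drawing, nothing breaks. On the right, C3 carries the unpaired electron, next to the cyano group.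

Two questions are open for you now. How close are C1 and C4 at the transition state? And how long is C4-C3 there? Take the double bond as your yardstick: it shows C4-C3 at 1.33 Å at the start of the path. The calculation places the two partners at a C1-C4 distance of 2.31 Å at the saddle, beside C4-C3 of length 1.35 Å at the saddle. For comparison, the new bond and the former double bond show a C1-C4 distance of 1.52 Å at the path's product end and a C4-C3 distance of 1.49 Å at the path's product end.

Now back to the opening question. For the energies, the measure is gas-phase electronic energy, from the complex of the two partners. Behind the structures and energies stands OrbMol v2 (a neural network potential). So how high is it? The step faces an 8.1 kcal/mol barrier. And what is the energy balance of the step? It comes to a reaction energy of -28.6 kcal/mol, between the two end minima. The barrier is counted from a single conformer and arrangement of the partners, and a lower one may exist. The potential imitates ωB97M-V in def2-TZVPD.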